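`Fc1cc(F)cc(/[N:3]=[CH:9]/[CH:4]=[CH:8]\[CH3:7])c1`

The bonds to be made and broken are H7-N3 and H7-C7, and both stand in this reaction: `Fc1cc(F)cc(/[N:3]=[CH:9]/[CH:4]=[CH:8]\[CH3:7])c1>>Fc1cc(F)cc([NH:3]/[CH:9]=[CH:4]\[CH:8]=[CH2:7])c1`. The step drawn here, read from left to right, is a [1,5] sigmatropic shift of hydrogen from a methyl group, cis to the imine carbon and facing the lone pair of nitrogen, to the nitrogen of a 1-azadiene, giving a dienamine.

The starting molecule is an imine. N3 carries a phenyl ring with two fluorine atoms, each meta to N3, and it has a double bond to C9. N3 has no hydrogen on it in this structure. C9 bears one hydrogen and links by a single bond to C4. C4 and C8 share a carbon-carbon double bond, and each of them bears one hydrogen. C8 also holds C7, the methyl carbon, with three hydrogens, and H7 is one of those three. The chain N3, C9, C4, C8, C7 holds five heavy atoms, with N3 at one end and C7 at the other.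

H7-C7 breaks and H7-N3 forms, which moves H7 from carbon to nitrogen. Each link of the chain changes in the drawing: C9-N3 drops to a single bond, C4-C9 rises to a double bond, C8-C4 drops to a single bond, and C7-C8 rises to a double bond. In the product N3 is a secondary amine nitrogen, bearing the former H7, C9 and the aryl ring, and C7 is a methylene end with two hydrogens.

Both barriers count from the reactant at its lowest located minimum, at B3LYP-D3(BJ)/def2-SVP, with geometries and harmonic frequencies of that level, as an ideal gas at 298.15 K and 1 atm; in this class one molecule passes through the saddle point. Zero-point energy, thermal enthalpy and entropy all change on the way up; the first two changes, and minus the temperature times the third, make the electronic barrier a free energy of activation. A barrier of 24.5 kcal/mol in free energy stands beside this step's electronic barrier of 26.1 kcal/mol: the correction is -1.6 kcal/mol. With 193 of the class's steps counted the median correction is -1.8 kcal/mol; four in five range from -2.2 kcal/mol to -1.2 kcal/mol; the step told here lies inside that range. An estimate for a further step of the class: its electronic barrier with 1.8 kcal/mol taken off, give or take 0.6 kcal/mol; at least four counted steps in five bear that out. On this step the rule predicts 24.3 kcal/mol, the calculation finds 24.5 kcal/mol, 0.2 kcal/mol away, inside the margin.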